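The drawn reactant is `CO[B:6](OC)[C@@H:3]1[CH:2]=[CH:9][CH:1]=[C:5]1C`. Its five-membered carbon ring has one saturated carbon, C3, which bears a hydrogen and the boron atom B6, and B6 carries two methoxy groups. C3 has two ring neighbours. C2 bears a hydrogen and is double-bonded to C9. C5 bears a methyl group and is double-bonded to C1.

Where can boron go? Each path breaks B6-C3 and keeps boron on the ring, and the paths differ in the neighbour that receives it. In the shift away from the group, B6-C2 forms and the product is `CO[B:6](OC)[C@H:2]1[CH:3]=[C:5](C)[CH:1]=[CH:9]1`. There C3-C5 and C9-C1 each rise to a double bond, while C2-C9 and C1-C5 each drop to a single bond. The methyl group stays on a double bond. In the shift onto the substituted carbon, B6-C5 forms and the product is `CO[B:6](OC)[C@:5]1(C)[CH:3]=[CH:2][CH:9]=[CH:1]1`. There C3-C2 and C1-C9 each rise to a double bond, while C5-C1 and C9-C2 each drop to a single bond. C5 then bears both boron and the methyl group.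

The forecaster reasoned that the methyl group on C5 would act in two opposing ways. It expected the methyl group to ease the bond from boron to C5 a little. The forecaster thought that boron arriving at C5 would also press against the methyl group. It reasoned that the product of that path would lose the methyl group from the conjugated diene. The forecaster expected that the other product would keep the methyl group on a double bond and give boron an open carbon. The forecaster judged that these factors would outweigh the electronic help at C5. The forecaster expected that the path to C2 would have the lower barrier. The forecaster also guessed a size for the gap between the two barriers, and it reasoned that a small methyl group would keep that gap in bounds.

The setting, unless another is named: electronic energy, ωB97M-V/def2-TZVP//B3LYP-D3(BJ)/def2-SVP, the gas phase, with a barrier measured from the reactant at its lowest located minimum. The blind forecast that the shift away from the group path would have the lower barrier holds: the barrier in electronic energy above the reactant at its lowest located minimum at ωB97M-V/def2-TZVP//B3LYP-D3(BJ)/def2-SVP in the gas phase on the shift away from the group path, 15.8 kcal/mol, is lower than that on the shift onto the substituted carbon path, 21.0 kcal/mol. As for the size of the gap, the blind forecast of 2.5 kcal/mol for the gap by which the shift away from the group path would lie below the other, both barriers taken in electronic energy above the reactant at its lowest located minimum at ωB97M-V/def2-TZVP//B3LYP-D3(BJ)/def2-SVP in the gas phase, came out 2.7 kcal/mol too small.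

The shift away from the group path is favoured over the shift onto the substituted carbon path, of the paths computed. In the calculation, the barrier in electronic energy above the reactant at its lowest located minimum at ωB97M-V/def2-TZVP//B3LYP-D3(BJ)/def2-SVP in the gas phase of the shift onto the substituted carbon path lies 5.2 kcal/mol above that of the shift away from the group path.

What do the two transition states look like? By bond order is meant the Wiberg bond order in the IAO basis, by charge the IAO charge, at B3LYP-D3(BJ)/def2-SVP. For the new bond on the C2 side, B6-C2 has made 57% of its change in bond order at the transition state of the shift away from the group path. On the C5 side, B6-C5 has made 53% of its change in bond order at the transition state of the shift onto the substituted carbon path. The transition state is central in both paths. The two paths are about the same in the share of its change in bond order that B6-C3 has made, the charge on B6 and the charge on C3, all at the transition state.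

Next come the charges on the two atoms that receive boron. The optimised structures have a charge of -0.22 e on C2 at the transition state of the shift away from the group path, beside a charge of -0.05 e on C5 at the transition state of the shift onto the substituted carbon path.

Beyond the transition states stand the two products. The reaction energy in electronic energy between the reactant and the product, each at its lowest located minimum at ωB97M-V/def2-TZVP//B3LYP-D3(BJ)/def2-SVP in the gas phase on the shift away from the group path, 0.5 kcal/mol, is lower than that on the shift onto the substituted carbon path, 4.9 kcal/mol.

The two barriers can be read once more from the geometry calculation. The barrier in electronic energy above the reactant at its lowest located minimum at B3LYP-D3(BJ)/def2-SVP in the gas phase on the shift away from the group path, 15.9 kcal/mol, is lower than that on the shift onto the substituted carbon path, 21.0 kcal/mol.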